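The bonds to make in `C[N-:8][N+:6]#[C:4]C(F)(F)F.C1COC(C[C:3]#[CH:9])O1>>C[n:8]1[n:6][c:4](C(F)(F)F)[c:3](CC2OCCO2)[cH:9]1` are C4-C3 and N8-C9. As drawn, from left to right, this step is a 1,3-dipolar cycloaddition of a nitrile imine to an alkyne.

On the left stands `C[N-:8][N+:6]#[C:4]C(F)(F)F`, a short open chain with a formal negative charge on N8 and a formal positive charge on N6. N8 carries a methyl group and is joined to N6. N6 is triply bonded to C4, and C4 carries a trifluoromethyl group. Its partner `[CH:9]#[C:3]CC1OCCO1` is a terminal alkyne: C9 is the end carbon and bears a hydrogen, and C3 is the inner alkyne carbon. C3 carries a methylene group, and that methylene is attached to the acetal carbon of a dioxolane, a five-membered ring with two oxygens.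

On the right stands one molecule, `C[n:8]1[cH:9][c:3](CC2OCCO2)[c:4](C(F)(F)F)[n:6]1`, a pyrazole. Its five ring atoms run N8, N6, C4, C3, C9, with C9 joined to N8 to close the ring. The formal charges of the left side are absent from this drawing. The new bond C4-C3 joins the carbon bearing the trifluoromethyl group to the carbon bearing the methylene group. The new bond N8-C9 joins the methylated nitrogen to the ring carbon bearing the hydrogen. Nothing is drawn as broken outright: C4-N6 and C3-C9, both triple bonds on the left, are double bonds in one way of drawing the ring.

Each reaction energy is taken between the separate, relaxed molecules of the two sides; the energies are electronic, in the gas phase; both levels are run on one set of geometries, from B3LYP-D3(BJ)/def2-SVP. This step's reaction energy reads -119.2 kcal/mol at B3LYP-D3(BJ)/def2-SVP and -107.9 kcal/mol at B3LYP-D3(BJ)/def2-TZVP: a shift of +11.3 kcal/mol. In this class, with 384 steps counted, the shift has a median of +8.7 kcal/mol, eight of ten from +7.9 kcal/mol to +10.2 kcal/mol; among those counted, this step lies over that span. For a further step of this class, the class's rule gives that step's reaction energy at B3LYP-D3(BJ)/def2-TZVP as the one at B3LYP-D3(BJ)/def2-SVP plus 8.7 kcal/mol; 1.5 kcal/mol is the margin, as far as that span reaches from the median; it is the shift's spread that the margin measures: how near either level comes to the true value is another matter. For this step the rule yields -119.2 kcal/mol plus 8.7 kcal/mol, that is -110.5 kcal/mol; the calculation at B3LYP-D3(BJ)/def2-TZVP has -107.9 kcal/mol, 2.6 kcal/mol away, outside the margin.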